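How far along its path does the saddle point lie when the two molecules of `Fc1ccc([N:7]=[N+:4]=[N-:8])cc1.C[C:5]1=[CH:9]C1>>C[C@@:5]12C[C@@H:9]1[N:7](c1ccc(F)cc1)[N:4]=[N:8]2` combine, and does this step go with its class?

Let us start with the bonds that have to be made and changed. Two new bonds form, N7-C9 and N8-C5, and none breaks. N7-N4 drops to a single bond, and C9-C5 drops to a single bond. N8-N4 is drawn as a double bond on both sides of the arrow.

As drawn, from left to right, this step is a 1,3-dipolar cycloaddition of an azide to an alkene.

Now take the partners one at a time. The azide `Fc1ccc([N:7]=[N+:4]=[N-:8])cc1` is a chain of three nitrogens. N7 carries a benzene ring, N4 in the middle carries the formal positive charge, and N8 at the outer end carries the formal negative charge. On the benzene ring a fluorine stands para to the carbon that holds N7. Of the two ends of the chain, then, N7 bears a substituent, and N8 is bonded to N4 alone.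

The alkene `C[C:5]1=[CH:9]C1` is a cyclopropene. C5 and C9 are its two doubly bonded carbons, and the third ring member is a methylene group bonded to both. C5 carries a methyl group, and C9 carries one hydrogen.

Now match the ends as drawn. N7, with its benzene ring, bonds to C9, the carbon with the hydrogen. N8 bonds to C5, the carbon with the methyl group. At the saddle point the reacting atoms N7, N4, N8, C5 and C9 form a ring of five atoms.

Read the product `C[C@@:5]12C[C@@H:9]1[N:7](c1ccc(F)cc1)[N:4]=[N:8]2` atom by atom. C5 holds the methyl group, the methylene group, C9 and N8, and it has no hydrogen. C9 holds the methylene group, C5, N7 and its hydrogen. N7 holds the benzene ring, C9 and N4, all by single bonds. N4 and N8 are joined by a double bond, and the formal charges of the azide are gone. The three-membered ring stays in place, and a new ring runs through C5, C9, N7, N4 and N8. The bond C9-C5 is shared by these two rings.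

Energies are electronic, at B3LYP-D3(BJ)/def2-SVP in the gas phase, counted from the complex of the two partners; how far a bond has come means the share made of its change in Wiberg bond order between the path's two ends. 15.4 kcal/mol is the barrier, -46.9 kcal/mol the reaction energy. At the saddle point N7-C9 measures 2.26 Å (bond order 0.24) and N8-C5 measures 2.23 Å (bond order 0.27). There the two forming bonds have come 25% of their way on the mean; in its class, 434 steps computed alike, the median is 35% and eight of ten lie between 26% and 39%: this step lies at the lower edge of that span, within a point of its end. Of these steps the half with a reaction energy of -21.0 kcal/mol or under has its saddle points at a median of 34%, the other half at 37%: in this class the bonds have come less far at the saddle points of the more downhill steps; this step is of the more downhill half. Beside two other classes computed alike, from the most downhill on, each with its median reaction energy and the median of how far the bonds have come at its saddle points: a Curtius rearrangement, 165 steps: -47.7 kcal/mol, 35%; this step's class, 434 steps: -21.0 kcal/mol, 35%; a cheletropic loss of carbon monoxide from a cyclic ketone to a diene, 333 steps: +28.4 kcal/mol, 58%. Within 9 points of the median of this step's class: there lie eight of ten or more of its steps, and so much a next step of the class has to allow for; less far the more downhill that next step is. At the more reliable ωB97M-V/def2-TZVP the median reaction energy for the Curtius rearrangement would be about -56 kcal/mol in place of -47.7 kcal/mol.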